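Bonds to make and break, by atom label, in `CC(C)(C)/[C:5]([CH:1]=[CH2:3])=[CH:6]/[C:4](C)=[C:9]=O>>CC(C)(C)[C:5]1=[CH:1][CH2:3][C:9](=O)[C:4](C)=[CH:6]1`. As drawn, from left to right, this step is a six-electron ring closure of a dienylketene to a cyclohexa-2,4-dienone.

The reactant is an open chain of six carbons, read from C3 to C9. C3 is a methylene end with two hydrogens, double-bonded to C1, which bears one hydrogen; these two carbons make up a vinyl group on C5. C5 bears the tert-butyl group and is double-bonded to C6, which bears one hydrogen. C6 is joined to C4, which bears a methyl group. C4 is double-bonded to C9, the ketene carbon, and C9 is double-bonded to the oxygen. Across the C6-C5 double bond as drawn, C1 stands on the same side as C4, and the tert-butyl group stands opposite C4.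

One bond forms: C9-C3, between the two ends of the chain. No bond breaks outright. Five bonds along the chain change order instead. C1-C3 drops to a single bond. C5-C1 rises to a double bond. C6-C5 drops to a single bond. C4-C6 rises to a double bond. C9-C4 drops to a single bond. The carbon-oxygen double bond on C9 stands in both drawings.

The product has a new six-membered ring, closed by C9-C3. C3 is now a ring methylene, bonded to C1 and to the ring carbonyl carbon C9. The tert-butyl group on C5 and the methyl group on C4 stay on their carbons, each of which is now a ring atom.

Geometries from B3LYP-D3(BJ)/def2-SVP; on them electronic energies in the gas phase, barriers from the reactant at its lowest located minimum. Between M06-2X/def2-TZVP and ωB97M-V/def2-TZVP this step's barrier moves by -0.2 kcal/mol: from 10.4 kcal/mol to 10.2 kcal/mol. Eight of ten of the 83 steps of its class computed alike show a move between -1.1 kcal/mol and -0.4 kcal/mol, with a median of -0.7 kcal/mol: this step lies over the upper end of that span. Add the class's median to a barrier at M06-2X/def2-TZVP: in eight of ten or more of these steps the sum lay within 0.4 kcal/mol of the barrier at ωB97M-V/def2-TZVP; on a next step of the class allow for as much. This step's own sum, 9.7 kcal/mol, misses its barrier at ωB97M-V/def2-TZVP by 0.5 kcal/mol: more than the allowance; taken as it is, the barrier at M06-2X/def2-TZVP misses that at ωB97M-V/def2-TZVP by 0.2 kcal/mol; this step is one of the 83 steps counted.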